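`O=C1CC[N+:3](=[CH2:2])[N-:1]1.COC(=O)C[C:5]#[CH:4]`

The job is to make and cut back bonds among N1, C2, N3, C4 and C5: `O=C1CC[N+:3](=[CH2:2])[N-:1]1.COC(=O)C[C:5]#[CH:4]>>COC(=O)C[C:5]1=[CH:4][CH2:2][N:3]2CCC(=O)[N:1]21`.

The step drawn here, read from left to right, is a 1,3-dipolar cycloaddition of an azomethine imine to an alkyne.

C2-C4 is a new bond, and N1-C5 is a new bond. C2-N3 drops to a single bond and C4-C5 drops to a double bond, and no pair of bonded atoms comes apart outright. On the left, `[CH2:2]=[N+:3]1CCC(=O)[N-:1]1` is a five-membered ring with two adjacent nitrogens and an amide carbonyl. Its C2 is a bare methylene end, doubly bonded to N3, and N3 carries the formal positive charge. N1 carries the formal negative charge and is the amide nitrogen of the ring carbonyl. The partner, `[CH:4]#[C:5]CC(=O)OC`, is a terminal alkyne with a methyl ester on a short arm. C4 is the alkyne end and carries its hydrogen. C5 is the inner alkyne carbon and carries the methylene that links it to the ester group. On the right, `COC(=O)C[C:5]1=[CH:4][CH2:2][N:3]2CCC(=O)[N:1]12` is a single neutral molecule built from two five-membered rings that share the nitrogen-nitrogen bond. The formal charges on N1 and N3 are gone from the drawing. The methylene end C2 has met the terminal carbon C4, and N1 has met the inner carbon C5. The ester arm ends up on the ring carbon bonded to N1.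

The class is one in which two molecules become one; the geometries, the harmonic frequencies and the energies all come from one level, B3LYP-D3(BJ)/def2-SVP in the gas phase; the two reaction energies told here are taken between the separate, relaxed molecules of the two sides, as the product side's energy less the reactant side's; 298.15 K, every species an ideal gas at 1 atm. A correction of +19.6 kcal/mol leads from this step's reaction energy of -65.3 kcal/mol in electronic energy to -45.7 kcal/mol in free energy. By itself the entropy term is +15.9 kcal/mol: of two molecules' translation and rotation only one molecule's is left in the product; zero-point energy and thermal enthalpy make up the other +3.7 kcal/mol of the correction. Whatever the class, over 22,021 computed steps in which two molecules become one, the largest with 28 non-hydrogen atoms, around a median of +18.1 kcal/mol, four in five of the corrections lie from +16.1 kcal/mol to +19.7 kcal/mol; so a step of no known class is estimated by its electronic reaction energy plus 18.1 kcal/mol, with 2.0 kcal/mol as the margin. The margin is too narrow for some kinds of joining, though, whose correction is only about 15 kcal/mol. Counting this class alone, 137 steps give a median correction of +18.1 kcal/mol, four in five between +16.6 kcal/mol and +19.4 kcal/mol; the step told here stands over that range. On a further step of the class the estimate of the reaction energy in free energy is its electronic reaction energy plus 18.1 kcal/mol, give or take 1.5 kcal/mol (how far that range reaches from its median); a margin here is on the correction alone, not on the reaction energy's own accuracy. On this step the coarser rule gives -47.2 kcal/mol against -45.7 kcal/mol computed: 1.5 kcal/mol apart, inside the coarser rule's margin of 2.0 kcal/mol. The class's rule yields -65.3 kcal/mol plus 18.1 kcal/mol, that is -47.2 kcal/mol, and leaves 1.5 kcal/mol to the computed -45.7 kcal/mol: inside the class's margin of 1.5 kcal/mol; the two estimates are equally close; since the class's margin is the longer side of the class's range, a step beyond the end nearer the median can still lie inside that margin.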